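What becomes of the silyl group on this lactam nitrogen, and how high is the barrier of the step?

Begin with what sits at the reacting atoms in the drawing: `COC[C@@H]1C[N:5]([Si:2](C)(C)C)[C:1]1=[O:9]>>COC[C@@H]1C[N:5]=[C:1]1[O:9][Si:2](C)(C)C`. N5 bears three groups: the silicon Si2 with its three methyl groups, a ring methylene, and the carbonyl carbon C1. C1 holds a double bond to O9, a single bond to N5, and a single bond to a ring carbon that carries one hydrogen and the methoxymethyl group. That ring carbon is the stereocentre of the molecule, and the methylene on the far side of it closes the ring back to the nitrogen. The lactam ring holds four atoms: the nitrogen, the carbonyl carbon, the stereocentre carbon and the methylene. Read along the reacting atoms, the chain runs Si2, N5, C1, O9. Each side of the arrow is a single neutral molecule, with no formal charge anywhere. As drawn, from left to right, this step is a 1,3-shift of a silyl group from nitrogen to oxygen.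

Take the bonds one at a time. Si2-O9 forms, and Si2-N5 breaks. N5-C1 rises to a double bond, and C1-O9 drops to a single bond. The bonds at the stereocentre carbon stand as drawn on both sides, and so do the methoxymethyl group and the three methyl groups on Si2. What is new in the product, `COC[C@@H]1C[N:5]=[C:1]1[O:9][Si:2](C)(C)C`, is the carbon-nitrogen double bond inside the ring, with N5 now bonded to two carbons and O9 now carrying the silyl group.

Barriers from the reactant at its lowest located minimum, in electronic energy, in the gas phase, on geometries optimised at B3LYP-D3(BJ)/def2-SVP. From B3LYP-D3(BJ)/def2-SVP to ωB97M-V/def2-TZVP this step's barrier goes from 39.9 kcal/mol to 36.0 kcal/mol: by -3.9 kcal/mol. Over 92 steps of the class, computed alike, that change has a median of -2.1 kcal/mol; its middle eight tenths run from -3.6 kcal/mol to -1.5 kcal/mol: this step lies under the lower end of that span. For a next step of this class computed alike: add the class's median to the barrier at B3LYP-D3(BJ)/def2-SVP and allow for 1.5 kcal/mol: in eight of ten or more of these steps the sum lay that near the barrier at ωB97M-V/def2-TZVP. On this step itself 39.9 kcal/mol with the median added gives 37.8 kcal/mol, 1.8 kcal/mol from the 36.0 kcal/mol at ωB97M-V/def2-TZVP: outside that allowance; taken as it is, the barrier at B3LYP-D3(BJ)/def2-SVP misses that at ωB97M-V/def2-TZVP by 3.9 kcal/mol; this step is one of the 92 steps counted.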